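Groups on the reacting atoms, read off the drawing: `Cc1cccc(C)c1-c1cccc(CO[c:9]2sc(c[cH:1]2)[C@@H](C)CC(O)=O)c1.[CH3:4]>>[C:9]1([C@H:1](C=C(S1)[C@H](CC(O)=O)C)[CH3:4])OCc1cc(ccc1)-c1c(C)cccc1C`. C1 is a ring carbon with one hydrogen, and its ring neighbours are C9 and an unlabelled carbon that also carries one hydrogen. C9 sits between C1 and the ring sulfur. It bears the oxygen of an ether, whose methylene group links out to a benzene ring carrying a dimethylphenyl group. The chain with the carboxylic acid stands on the other ring carbon next to sulfur, so neither C1 nor C9 carries it. C4 is the carbon of the methyl radical.

In kind, the step is an addition of a small carbon radical to a carbon of a five-membered aromatic ring.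

C1-C4 is the one bond that forms, and no bond breaks as drawn. C9-C1 turns into a single bond. In the product C1 carries the methyl group and its hydrogen, and C9 has three bonds, to oxygen, sulfur and C1.

Open questions: how close are C1 and C4 at the saddle, and how much has the ring bond stretched there? The saddle point shows a C1-C4 separation of 2.17 Å at the saddle and a C9-C1 distance of 1.38 Å at the saddle. For comparison, the ring bond appears with C9-C1 of length 1.36 Å at the reactant end and with C9-C1 at 1.50 Å in the path's last minimum. The new bond in the product stands at a C1-C4 distance of 1.53 Å at the path's product end.

Now the energies. For these notes, gas-phase electronic energy is meant, measured from the separated molecules. Both geometries and energies were produced by OrbMol v2 (a neural network potential). How high is the step? The computation finds a barrier that comes to 9.9 kcal/mol. And where does it finish? The two sides are separated by a -18.7 kcal/mol reaction energy between the isolated, relaxed molecules of both sides. The path was traced from a single starting conformer. The potential mimics ωB97M-V with def2-TZVPD. To match DFT on steps of this kind, the energy of the separated reactants was raised by four tenths of a kcal/mol.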